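`[Pd+:5](<-[P:2](c1ccccc1)(c1ccccc1)c1ccccc1)(<-[OH:4][B-:6]1(OCCO1)[c:1]1ccc(cc1)F)[c:3]1c(-c2c3c(cccc3)n(CC)c2)ocn1>>[Pd:5]([c:1]1ccc(F)cc1)(<-[P:2](c1ccccc1)(c1ccccc1)c1ccccc1)(<-[OH:4][B:6]1OCCO1)[c:3]1c(ocn1)-c1c2c(cccc2)n(CC)c1` Pd5-C1 forms and C1-B6 breaks. What happens here is an aryl transfer from boron to palladium (a transmetalation). I read the atoms around the metal first. Pd5 carries triphenylphosphine through P2. Pd5 also holds C3, a carbon of a five-membered oxazole ring. That ring carries an indole with an ethyl group on its nitrogen. O4 is a hydroxyl oxygen, and it links Pd5 to B6. I count four groups on B6: O4, the two oxygens of a five-membered ring with an ethylene bridge, and C1 of a fluorophenyl ring. The fluorine sits across that ring from C1. C1 already touches Pd5 at the start, though the drawing shows no bond between the two. I check the end drawing too. There B6 holds three oxygens, and O4 still sits on Pd5. Both energies and geometries come from OrbMol v2 (a neural network potential).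

The forecaster saw a cationic palladium paired with a tetracoordinate borate, held together by the hydroxyl bridge O4, and judged that C1, leaning toward Pd5 opposite P2, had already paid much of the organizational cost. It pictured a short slide of C1 from boron to palladium through a four-membered ring of Pd5, O4, B6 and C1. It thought the fluorine mattered little, and that the oxygens of the dioxy ring would stabilize the three-coordinate boron and help its departure. It saw little steric penalty from triphenylphosphine, as C1 sat in a vacant site opposite it, and it treated the azolyl group and its indolyl neighbour as spectators. It reckoned on a moderate barrier and a clearly downhill step, as charge separation collapses in the gas phase and a real palladium-carbon bond forms at the cost of a polarized borate bond. It placed the saddle point fairly early to midway, with Pd5-C1 already near bonding and C1-B6 moderately stretched.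

Now I open the calculation. Barriers count from the starting minimum, in gas-phase electronic energy. It gives a barrier of 9.2 kcal/mol. The path began from a single starting conformer. On the barrier the forecaster offered 10.0 kcal/mol, which is 0.8 kcal/mol too high. The second minimum sits 3.1 kcal/mol below the first. That leaves a barrier of 12.3 kcal/mol for the way back. For end minus start the forecast was -18.0 kcal/mol, 14.9 kcal/mol too low. The potential was fitted to ωB97M-V in def2-TZVPD.

I turn to the two bonds. Pd5-C1 passes from 2.31 Å in the first minimum to 2.15 Å in the transition state and to 2.04 Å in the second minimum. The guess for the forming bond at the transition state, 2.22 Å, came out 0.07 Å too long. C1-B6 runs from 1.64 Å in the first minimum to 1.98 Å in the transition state. For the breaking bond at the saddle point the guess stood at 1.87 Å, 0.11 Å too short. Then I look at the rest of the metal and the boron. Around Pd5, C1 faces P2 and O4 faces C3 in the transition structure. Pd5-C3 stays at 1.97 Å throughout. Pd5-P2 is 2.29 Å in the transition state, against 2.24 Å in the first minimum and 2.35 Å in the second minimum. At the transition state the angle C3-Pd5-C1 comes to 93°; it is 104° in the first minimum and 86° in the second minimum. The sum of the three oxygen-boron-oxygen angles at B6 reads 341° at the saddle, against 325° in the first minimum and 360° in the second minimum. No further arrangement of the groups round palladium was computed.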